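Start with `CCC1(C)C[C:4](=[O+:2][O-:1])C1>>CCC1(C)C[C:4]2(C1)[O:2][O:1]2` and ask what sits on the reacting atoms. The step drawn here, read from left to right, is a closure of a carbonyl oxide to a dioxirane. What do you find at C4? You find a carbon of a four-membered carbocycle, and both of its ring neighbours are methylene groups. The ring carbon across from C4 carries a methyl group and an ethyl group. C4 has a double bond to O2, which carries the formal positive charge. O1 is bonded to O2 alone and carries the formal negative charge. Which bonds change? C4-O1 forms, and C4-O2 drops to a single bond. What is new in `CCC1(C)C[C:4]2(C1)[O:2][O:1]2`? You now see a three-membered ring of one carbon and two oxygens, joined to the four-membered ring in a spiro centre at C4. C4 bears both oxygens, and neither oxygen carries a formal charge. Counted from the reactant at its lowest located minimum: electronic energies, gas phase, geometries from B3LYP-D3(BJ)/def2-SVP throughout. At M06-2X/def2-TZVP this step's barrier is 19.5 kcal/mol, at ωB97M-V/def2-TZVP 17.0 kcal/mol: a move by -2.5 kcal/mol. The median move among 32 steps of its class computed alike is -2.5 kcal/mol; eight of ten moves range from -2.8 kcal/mol to -2.3 kcal/mol: this step lies inside that span. For a next step of this class computed alike, add the class's median to its barrier at M06-2X/def2-TZVP and allow 0.3 kcal/mol either way for the barrier at ωB97M-V/def2-TZVP: no fewer than eight of ten counted steps lay within the allowance. Left as they are, this step's two barriers are 2.5 kcal/mol apart; the sum with the median is 17.0 kcal/mol, 0.0 kcal/mol the distance left: within the allowance. The 32 steps counted do not include this step.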